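`[H]/[O+:3]=[C-:8]/[C:5]1(C)C(C)(C)O[C:6]1=O`

The forecaster thought first of a carbene carbon, C8, standing on a ring carbon of a four-membered lactone. In the reactant `[H]/[O+:3]=[C-:8]/[C:5]1(C)C(C)(C)O[C:6]1=O`, C8 bears the hydroxyl oxygen O3 and is attached to C5. C5 is a ring atom that also carries a methyl group and is joined to the carbonyl carbon C6. The product `CC1(C)O[C:6](=O)[C:8]([OH:3])=[C:5]1C` has a five-membered ring instead.

What has to happen to get from one to the other? C6-C5 breaks and C6-C8 forms, so the acyl carbon moves from one neighbour to the next and C8 enters the ring. The three atoms C5, C6 and C8 make up the small ring of the transition state. In the drawn product C8-C5 rises to a double bond, and C8-O3 drops to a single bond.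

How high should the climb be? The forecaster reasoned that the empty orbital on C8 would readily accept a migrating group. It reasoned also that opening a four-membered ring into a five-membered one should help the shift. The forecaster argued that the new alkene would be conjugated with the ester carbonyl and the hydroxyl group, so that the product should lie well below the reactant. Against this, the forecaster thought that donation from the hydroxyl oxygen into C8 would add to the cost, since the migrating group would have to displace some of that donation. Weighing both, it expected an easy step.

Where on the path should the saddle point lie? The forecaster reasoned that a rearrangement releasing so much energy should have an early transition state. It pictured C6 still attached mainly to C5, and it expected the new contact to C8 to be the longer of the two.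

Now the geometry from the calculation. The old bond starts as C6-C5 at 1.56 Å at the reactant end of the path. The saddle point shows lengths of 1.94 Å for C6-C8 and 1.74 Å for C6-C5 at the transition state, and it carries a single imaginary frequency of 497i cm-1. The new bond ends as C6-C8 at 1.48 Å at the product end of the path.

How is the motion shared between the two bonds? As for the course of the reaction, the path runs in one stage, and along the path C6-C8 and C6-C5 change together. In the vibration that crosses the saddle point, of the stretching of the two forming and breaking bonds in the imaginary mode, C6-C8 makes up 73%.

How much of the bonding has changed by then? A convention comes in here: bond orders are Wiberg bond orders in the IAO basis and charges are IAO charges, at B3LYP-D3(BJ)/def2-SVP. The calculation gives C6-C8 with a bond order of 0.36 at the transition state and C6-C5 with a bond order of 0.56. On this scale the two forming and breaking bonds have made 34% of their change in bond order on average. The two bonds around C8 appear as C8-O3 with a bond order of 1.25 and C8-C5 with a bond order of 1.25.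

Then the energies. For these, what follows is electronic energy at ωB97M-V/def2-TZVP on geometries from B3LYP-D3(BJ)/def2-SVP in the gas phase wherever nothing else is named, with each barrier counted from the minimum at the reactant end of the path. The calculation gives a barrier of 9.9 kcal/mol in electronic energy above the minimum at the reactant end of the path at ωB97M-V/def2-TZVP//B3LYP-D3(BJ)/def2-SVP in the gas phase. For the whole step it gives a reaction energy of -66.6 kcal/mol in electronic energy between the minima at the two ends of the path at ωB97M-V/def2-TZVP//B3LYP-D3(BJ)/def2-SVP in the gas phase.

What became of each item of the forecast? On the barrier: the blind forecast of 12.0 kcal/mol for the barrier in electronic energy above the minimum at the reactant end of the path at ωB97M-V/def2-TZVP//B3LYP-D3(BJ)/def2-SVP in the gas phase came out 2.1 kcal/mol too high. On the place of the saddle point along the path: the blind forecast that the transition state would be early holds: the transition state is early. On the forming bond: the blind forecast of 2.10 Å for C6-C8 at the transition state came out 0.16 Å too long. On the breaking bond: the forecast of 1.95 Å for C6-C5 came out 0.21 Å too long.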